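The question is how high the barrier of the step `O=[C:3]([N:8]=[N+:1]=[N-:6])[CH2:2]CCc1ccccc1>>[N:6]#[N:1].O=[C:3]=[N:8][CH2:2]CCc1ccccc1` is, and what that number means.

C3 is a carbonyl carbon with two neighbours besides its oxygen: the methylene carbon C2 and the azide nitrogen N8. C2 is joined through two further methylene groups to a phenyl ring. N8 carries the chain on to N1 and N6, where N1 bears the positive formal charge and N6 the negative one. On the right of the arrow, N1 and N6 have left as dinitrogen, and C2 now stands on N8. C2-C3 breaks, N8-N1 breaks and C2-N8 forms. C3-N8 rises to a double bond, and N1-N6 becomes the triple bond of dinitrogen.

The step drawn here, read from left to right, is a Curtius rearrangement.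

How high is the saddle point of this change? How does that height move from one kind of energy to the next, and from one level of theory to another? What does a continuum solvent do to it? Where does the step end?

Unless something else is named, an energy here is an electronic energy at ωB97M-V/def2-TZVP on geometries from B3LYP-D3(BJ)/def2-SVP in the gas phase, and a barrier is counted from the reactant at its lowest located minimum.

For the bare electronic energy, the calculation finds a 28.0 kcal/mol barrier in electronic energy above the reactant at its lowest located minimum at ωB97M-V/def2-TZVP//B3LYP-D3(BJ)/def2-SVP in the gas phase. With zero-point energy included, the step has a 25.0 kcal/mol barrier in electronic energy with zero-point energy above the reactant at its lowest located minimum at ωB97M-V/def2-TZVP//B3LYP-D3(BJ)/def2-SVP in the gas phase. Enthalpy brings a 25.4 kcal/mol barrier in enthalpy above the reactant at its lowest located minimum at ωB97M-V/def2-TZVP//B3LYP-D3(BJ)/def2-SVP in the gas phase. Free energy comes next, with a 24.2 kcal/mol barrier in free energy (harmonic, 1 atm) above the reactant at its lowest located minimum at ωB97M-V/def2-TZVP//B3LYP-D3(BJ)/def2-SVP in the gas phase.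

The treatment of low modes after Grimme gives each vibration an entropy between that of a harmonic oscillator and that of a free rotor, closer to the rotor the softer the vibration, while zero-point energy and enthalpy stay harmonic. This treatment gives a 24.4 kcal/mol barrier in free energy (low modes after Grimme, 1 atm) above the reactant at its lowest located minimum at ωB97M-V/def2-TZVP//B3LYP-D3(BJ)/def2-SVP in the gas phase.

The standard state is the remaining choice. The harmonic free energy then stands as a 24.2 kcal/mol barrier in free energy (harmonic, 1 M) above the reactant at its lowest located minimum at ωB97M-V/def2-TZVP//B3LYP-D3(BJ)/def2-SVP in the gas phase. The free energy with treated low modes stands as a 24.4 kcal/mol barrier in free energy (low modes after Grimme, 1 M) above the reactant at its lowest located minimum at ωB97M-V/def2-TZVP//B3LYP-D3(BJ)/def2-SVP in the gas phase.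

The level of theory can change while the geometries stay as they are. On the geometries optimised at B3LYP-D3(BJ)/def2-SVP, the saddle point's and those of the minima on both sides, the barrier in electronic energy above the reactant at its lowest located minimum in the gas phase comes to 36.3 kcal/mol at B3LYP-D3(BJ)/def2-SVP, 30.5 kcal/mol at M06-2X/6-311+G(d,p), 31.9 kcal/mol at M06-2X/def2-TZVP and 28.0 kcal/mol at ωB97M-V/def2-TZVP. Taken as a shift, set against B3LYP-D3(BJ)/def2-SVP, M06-2X/6-311+G(d,p)//B3LYP-D3(BJ)/def2-SVP lowers the barrier, counted from the reactant at its lowest located minimum, by 5.8 kcal/mol, both in electronic energy in the gas phase. Likewise, set against B3LYP-D3(BJ)/def2-SVP, M06-2X/def2-TZVP//B3LYP-D3(BJ)/def2-SVP lowers the barrier, counted from the reactant at its lowest located minimum, by 4.4 kcal/mol, both in electronic energy in the gas phase.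

Continuum solvent comes last. For the first solvent, going from the gas phase to a conductor-like polarizable continuum model of acetonitrile at B3LYP-D3(BJ)/def2-SVP, in electronic energy, lowers the barrier, counted from the reactant at its lowest located minimum, by 1.1 kcal/mol, and going from the gas phase to the SMD (solvation model based on density) continuum model of acetonitrile at B3LYP-D3(BJ)/def2-SVP, in electronic energy, moves the barrier, counted from the reactant at its lowest located minimum, by 0.8 kcal/mol, which counts as about the same. For the second solvent, going from the gas phase to a conductor-like polarizable continuum model of toluene at B3LYP-D3(BJ)/def2-SVP, in electronic energy, moves the barrier, counted from the reactant at its lowest located minimum, by 0.6 kcal/mol, which counts as about the same, and going from the gas phase to the SMD (solvation model based on density) continuum model of toluene at B3LYP-D3(BJ)/def2-SVP, in electronic energy, moves the barrier, counted from the reactant at its lowest located minimum, by 0.3 kcal/mol, which counts as about the same.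

The step ends with a reaction energy in electronic energy between the minima at the two ends of the path at ωB97M-V/def2-TZVP//B3LYP-D3(BJ)/def2-SVP in the gas phase that comes to -51.9 kcal/mol. The calculation also finds a reaction energy in electronic energy between the minima at the two ends of the path at B3LYP-D3(BJ)/def2-SVP in the gas phase that comes to -44.2 kcal/mol.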